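I start with what is drawn: `c1ccc([C:1]([CH:2]=[C:9]=[O:8])=[O:3])cc1.COC[CH:7]=[O:5]>>COC[C@H:7]1[O:3][C:1](c2ccccc2)=[CH:2][C:9](=[O:8])[O:5]1`. That is the methoxymethyl member. The aldehyde partner `COC[CH:7]=[O:5]` carries a methoxymethyl group on C7. In the hydrogen member the partner is `[CH2:7]=[O:5]`, and C7 carries hydrogen there. The other partner is the same in both: `[O:8]=[C:9]=[CH:2][C:1](=[O:3])c1ccccc1`. A phenyl group sits on C1. C1 is bonded to O3 and C2. C2 is bonded to C9, and C9 carries O8.

I read the new bonds off the drawing. O3-C7 forms. C9-O5 forms. The product `COC[C@@H:7]1[O:5][C:9](=[O:8])[CH:2]=[C:1](c2ccccc2)[O:3]1` has a six-membered ring. So the group I vary sits directly on an atom that gains a bond. The ether oxygen stands one methylene away from C7. Nothing else differs between the two reactions.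

The forecaster reasoned that the hydrogen member would leave C7 open and highly electrophilic for O3. It thought the methoxymethyl group would make C7 somewhat less electrophilic. It reasoned that the ether oxygen would bring only small electronic help. From the structures one would expect that loss to outweigh that help. The forecaster concluded that the hydrogen member would have the lower barrier. The forecaster guessed a size for the gap as well.

What follows is electronic energy at ωB97M-V/def2-TZVP on geometries from B3LYP-D3(BJ)/def2-SVP in the gas phase wherever nothing else is named, with each barrier counted from the separated molecules. For the order of the two barriers, the blind forecast that the hydrogen member would have the lower barrier holds: the barrier in electronic energy above the separated molecules at ωB97M-V/def2-TZVP//B3LYP-D3(BJ)/def2-SVP in the gas phase for the hydrogen member, 3.0 kcal/mol, is lower than that for the methoxymethyl member, 4.1 kcal/mol. The blind forecast of 2.0 kcal/mol for the gap by which the hydrogen member would lie below the other, both barriers taken in electronic energy above the separated molecules at ωB97M-V/def2-TZVP//B3LYP-D3(BJ)/def2-SVP in the gas phase, came out 0.9 kcal/mol too large, which counts as a hit. Set side by side, the barrier in electronic energy above the separated molecules at ωB97M-V/def2-TZVP//B3LYP-D3(BJ)/def2-SVP in the gas phase of the methoxymethyl member lies 1.1 kcal/mol above that of the hydrogen member. I note one further pair of barriers. The barrier in electronic energy above the separated molecules at B3LYP-D3(BJ)/def2-SVP in the gas phase for the hydrogen member, -2.1 kcal/mol, and that for the methoxymethyl member, -1.9 kcal/mol, are about the same.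

Now I go to the transition states. The varied group stands on C7. The next bond to ask about is O3-C7. Bond orders are Wiberg bond orders in the IAO basis, at B3LYP-D3(BJ)/def2-SVP. The two members are about the same in the O3-C7 distance and the mean share of their change in bond order that the two forming bonds have made, all at the transition state.

Now I turn to C9-O5. C9-O5 at the transition state of the methoxymethyl member, 2.07 Å, is shorter than that bond at the transition state of the hydrogen member, 2.17 Å.

I look inside each member. O3-C7 at the transition state of the hydrogen member, 2.19 Å, and C9-O5, 2.17 Å, are about the same. C9-O5 and O3-C7 are about equally far along at the transition state of the hydrogen member. In the methoxymethyl member, C9-O5 at the transition state of the methoxymethyl member, 2.07 Å, is shorter than O3-C7, 2.22 Å.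

How evenly do the two bonds change? The synchronicity at the transition state of the hydrogen member, 0.98, is larger than that at the transition state of the methoxymethyl member, 0.84. Where on the path do they stand? The transition state is early in both members. Where does the step end? The reaction energy in electronic energy between the separate, relaxed molecules of the two sides at ωB97M-V/def2-TZVP//B3LYP-D3(BJ)/def2-SVP in the gas phase for the methoxymethyl member, -33.2 kcal/mol, is higher than that for the hydrogen member, -35.2 kcal/mol.

Does the barrier go along with the C9-O5 distance at the transition state in this pair?

In this pair the lower barrier in electronic energy above the separated molecules at ωB97M-V/def2-TZVP//B3LYP-D3(BJ)/def2-SVP in the gas phase goes with the longer C9-O5 distance at the transition state.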